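`F[C:9]1=[C:8](c2ccncc2)[O:1][C:2](=[O:3])[C:6]1=[O:4]`

I start with the ring. It has five atoms: O1, C2, C6, C9 and C8. C2 carries the carbonyl oxygen O3 and sits between the ring oxygen O1 and C6. C6 carries a second carbonyl oxygen, O4. C9 bears the fluorine. C8 bears the pyridine ring and is bonded to O1, and a double bond joins C8 and C9.

I write the step down: `F[C:9]1=[C:8](c2ccncc2)[O:1][C:2](=[O:3])[C:6]1=[O:4]>>[O+:3]#[C-:2].F[C:9]([C:8](c1ccncc1)=[O:1])=[C:6]=[O:4]`.

As drawn, from left to right, this step is a loss of carbon monoxide from a furan-2,3-dione to an alpha-oxoketene.

Two bonds break, O1-C2 and C2-C6. C2 leaves with O3 as carbon monoxide, C2-O3 rises to a triple bond, and the ring is gone. In the open fragment, O1-C8 rises to a double bond. C9-C8 drops to a single bond. C6-C9 rises to a double bond. The fluorine stays on C9, and the pyridine ring stays on C8.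

What is open? How high is the saddle point? How far does that number move when the kind of energy changes? How far does it move when the level changes on the same geometries? Where does the step end?

I fix my convention: the level is ωB97M-V/def2-TZVP//B3LYP-D3(BJ)/def2-SVP in the gas phase, the energies are given in electronic energy and a barrier is counted from the reactant at its lowest located minimum, unless something else is named.

My starting point is a barrier of 32.7 kcal/mol above the reactant at its lowest located minimum, in electronic energy at ωB97M-V/def2-TZVP//B3LYP-D3(BJ)/def2-SVP in the gas phase.

Now I go through the kinds of energy. Zero-point energy brings me to a barrier of 29.6 kcal/mol above the reactant at its lowest located minimum, in electronic energy with zero-point energy at ωB97M-V/def2-TZVP//B3LYP-D3(BJ)/def2-SVP in the gas phase.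

Enthalpy is next, with a barrier of 30.5 kcal/mol above the reactant at its lowest located minimum, in enthalpy at ωB97M-V/def2-TZVP//B3LYP-D3(BJ)/def2-SVP in the gas phase.

Free energy gives a barrier of 28.0 kcal/mol above the reactant at its lowest located minimum, in free energy (harmonic, 1 atm) at ωB97M-V/def2-TZVP//B3LYP-D3(BJ)/def2-SVP in the gas phase.

Then I treat the low modes and reach a barrier of 28.5 kcal/mol above the reactant at its lowest located minimum, in free energy (low modes after Grimme, 1 atm) at ωB97M-V/def2-TZVP//B3LYP-D3(BJ)/def2-SVP in the gas phase.

One choice remains. A standard state is the fixed concentration of each dissolved species to which its free energy refers.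

I change it for the harmonic case and get a barrier of 28.0 kcal/mol above the reactant at its lowest located minimum, in free energy (harmonic, 1 M) at ωB97M-V/def2-TZVP//B3LYP-D3(BJ)/def2-SVP in the gas phase.

I change it for the low-mode case and arrive at a barrier of 28.5 kcal/mol above the reactant at its lowest located minimum, in free energy (low modes after Grimme, 1 M) at ωB97M-V/def2-TZVP//B3LYP-D3(BJ)/def2-SVP in the gas phase.

Now I keep the geometries and change the level. On the geometries optimised at B3LYP-D3(BJ)/def2-SVP, the saddle point's and those of the minima on both sides, the barrier in electronic energy above the reactant at its lowest located minimum in the gas phase comes to 35.1 kcal/mol at B3LYP-D3(BJ)/def2-SVP, 35.7 kcal/mol at M06-2X/6-31G(d), 34.3 kcal/mol at ωB97X-D/6-311+G(d,p), 39.4 kcal/mol at ωB97X-D/def2-SVP and 32.7 kcal/mol at ωB97M-V/def2-TZVP.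

I take the shifts one at a time, each against the level of the geometries.

In electronic energy in the gas phase, the change from B3LYP-D3(BJ)/def2-SVP to M06-2X/6-31G(d)//B3LYP-D3(BJ)/def2-SVP moves the barrier, counted from the reactant at its lowest located minimum, by 0.6 kcal/mol: the two values count as about the same.

In electronic energy in the gas phase, the change from B3LYP-D3(BJ)/def2-SVP to ωB97X-D/6-311+G(d,p)//B3LYP-D3(BJ)/def2-SVP moves the barrier, counted from the reactant at its lowest located minimum, by 0.8 kcal/mol: the two values count as about the same.

In electronic energy in the gas phase, the change from B3LYP-D3(BJ)/def2-SVP to ωB97X-D/def2-SVP//B3LYP-D3(BJ)/def2-SVP raises the barrier, counted from the reactant at its lowest located minimum, by 4.3 kcal/mol.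

That leaves the end of the step.

The step has a reaction energy that comes to 27.6 kcal/mol between the minima at the two ends of the path, in electronic energy at B3LYP-D3(BJ)/def2-SVP in the gas phase.

It also has a reaction energy that comes to 20.9 kcal/mol between the minima at the two ends of the path, in electronic energy at ωB97M-V/def2-TZVP//B3LYP-D3(BJ)/def2-SVP in the gas phase.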